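`[H]/N=[CH:4]/[N+:5]([N-:3]C)=[CH2:6]`

Question: for the shift of the imidoyl carbon C4 from N5 to N3 in `[H]/N=[CH:4]/[N+:5](=[CH2:6])[N-:3]C`, how does the computed barrier depend on the level at which the energy is evaluated?

Answer. One bond has to be made and one has to be given up: N3-C4 forms and C4-N5 breaks. The labelled reaction is `[H]/N=[CH:4]/[N+:5]([N-:3]C)=[CH2:6]>>[H]/N=[CH:4]/[N:3](C)[N:5]=[CH2:6]`. In the reactant `[H]/N=[CH:4]/[N+:5]([N-:3]C)=[CH2:6]`, N5 carries a formal positive charge and holds three neighbours: the methylene carbon C6 through a double bond, the carbon C4 of the imine arm, and N3. N3 carries the formal negative charge and a methyl group. C4 and N3 are both attached to N5, so the migrating carbon moves between two directly bonded nitrogen atoms. In the product `[H]/N=[CH:4]/[N:3](C)[N:5]=[CH2:6]`, C4 stands on N3 beside the methyl group, N5 keeps its double bond to C6, and both formal charges are gone.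

The saddle point of this step and the minima on both sides of it were optimised at B3LYP-D3(BJ)/def2-SVP in the gas phase. Every other level enters as a single-point energy on those same structures. Two things are open. What does each change of level do to the barrier? How high is the barrier at each level?

A convention comes before any energy: unless something else is named, an energy here is an electronic energy at B3LYP-D3(BJ)/def2-SVP in the gas phase, and a barrier is counted from the minimum at the reactant end of the path.

The shifts are taken level by level, starting with the level that carries the same basis set as the geometry's own. For this level, set against B3LYP-D3(BJ)/def2-SVP, B3LYP/def2-SVP//B3LYP-D3(BJ)/def2-SVP moves the barrier, counted from the minimum at the reactant end of the path, by 0.3 kcal/mol, which counts as about the same, both in electronic energy in the gas phase. Next comes a level with another basis set, and here, set against B3LYP-D3(BJ)/def2-SVP, M06-2X/def2-TZVP//B3LYP-D3(BJ)/def2-SVP lowers the barrier, counted from the minimum at the reactant end of the path, by 1.4 kcal/mol, both in electronic energy in the gas phase. For the remaining level, set against B3LYP-D3(BJ)/def2-SVP, ωB97M-V/def2-TZVP//B3LYP-D3(BJ)/def2-SVP moves the barrier, counted from the minimum at the reactant end of the path, by 0.5 kcal/mol, which counts as about the same, both in electronic energy in the gas phase.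

Now the heights themselves, in the same order of levels. The migration of C4 has to pass a 36.4 kcal/mol barrier in electronic energy above the minimum at the reactant end of the path at B3LYP-D3(BJ)/def2-SVP in the gas phase. The single points then yield a 36.1 kcal/mol barrier in electronic energy above the minimum at the reactant end of the path at B3LYP/def2-SVP//B3LYP-D3(BJ)/def2-SVP in the gas phase. After that stands a 35.0 kcal/mol barrier in electronic energy above the minimum at the reactant end of the path at M06-2X/def2-TZVP//B3LYP-D3(BJ)/def2-SVP in the gas phase. The series of barriers closes with a 35.9 kcal/mol barrier in electronic energy above the minimum at the reactant end of the path at ωB97M-V/def2-TZVP//B3LYP-D3(BJ)/def2-SVP in the gas phase.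

What separates the two minima in energy? The calculation finds a reaction energy in electronic energy between the minima at the two ends of the path at B3LYP-D3(BJ)/def2-SVP in the gas phase that comes to -30.7 kcal/mol. The second level has a reaction energy in electronic energy between the minima at the two ends of the path at B3LYP/def2-SVP//B3LYP-D3(BJ)/def2-SVP in the gas phase that comes to -30.7 kcal/mol. The third level has a reaction energy in electronic energy between the minima at the two ends of the path at M06-2X/def2-TZVP//B3LYP-D3(BJ)/def2-SVP in the gas phase that comes to -31.3 kcal/mol. The fourth level has a reaction energy in electronic energy between the minima at the two ends of the path at ωB97M-V/def2-TZVP//B3LYP-D3(BJ)/def2-SVP in the gas phase that comes to -31.3 kcal/mol.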